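I start from the drawing: `O[C:4]1([OH:7])CC[CH2:1]1.[N:5]#[N:8]>>O[C:4](CC[CH2:1]/[N:5]=[N:8]\[H])=[O:7]`. The forecaster pictured one concerted cyclic group transfer, with the ring opening across dinitrogen. I fix the players: partner A is `O[C:4]1([OH:7])CC[CH2:1]1`, which bears C1, H7, C4 and O7, and partner B is `[N:5]#[N:8]`, which bears N5 and N8. I read the left side. Partner A is a four-membered ring. C4 carries two hydroxyl groups, and C1 is a ring methylene joined to C4. I read the changes. Two bonds form: N8-H7 and C1-N5. Two bonds break: O7-H7 and C1-C4. C4-O7 rises to a double bond. N5-N8 is drawn triple on the left and double on the right.

Now the forecaster's reasoning, step by step. The forecaster reasoned that dinitrogen would be a very poor acceptor. It thought that its strong, unpolarized triple bond would demand heavy electronic reorganization before any benefit. The forecaster expected the payoff of the new carbonyl to arrive only once C1-C4 was largely broken. It reasoned that the hydroxyl group on C4 would help push that bond open. The forecaster judged that this help would not make up for the inert nitrogen partner. The forecaster inferred its barrier from those costs. The saddle point should be late, the forecaster concluded. It reasoned that C1-C4 would have to stretch substantially before the energy turned over. It expected the new bonds to nitrogen to be fairly developed by then. The forecaster expected C1-N5 to lie between a mere contact and a finished single bond. It expected H7 to sit closer to N8 than to O7.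

I leave that reasoning and go to the energies. First the convention: what follows is electronic energy at ωB97M-V/def2-TZVP on geometries from B3LYP-D3(BJ)/def2-SVP in the gas phase wherever nothing else is named, with each barrier counted from the complex of the two partners. I take the height of the pass. On the geometries optimised at B3LYP-D3(BJ)/def2-SVP, the saddle point's and those of the minima on both sides, the barrier in electronic energy above the complex of the two partners in the gas phase comes to 63.4 kcal/mol at B3LYP-D3(BJ)/def2-SVP, 80.2 kcal/mol at M06-2X/def2-TZVP and 80.9 kcal/mol at ωB97M-V/def2-TZVP. The blind forecast of 58.0 kcal/mol for the barrier in electronic energy above the complex of the two partners at ωB97M-V/def2-TZVP//B3LYP-D3(BJ)/def2-SVP in the gas phase was 22.9 kcal/mol too low. For the whole step I write down a 34.7 kcal/mol reaction energy in electronic energy between the minima at the two ends of the path at ωB97M-V/def2-TZVP//B3LYP-D3(BJ)/def2-SVP in the gas phase.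

Where does the climb go? I pull the saddle point apart into its two partners. The electronic distortion energy of partner A at B3LYP-D3(BJ)/def2-SVP in the gas phase, 87.5 kcal/mol, is larger than that of partner B, 3.7 kcal/mol. Against that stands an electronic interaction energy of -27.9 kcal/mol between the two distorted partners at the transition state at B3LYP-D3(BJ)/def2-SVP in the gas phase. I check the frontier orbitals and move on. The gap from the HOMO of partner A to the LUMO of partner B at B3LYP-D3(BJ)/def2-SVP, 6.4 eV, is smaller than the gap from the HOMO of partner B to the LUMO of partner A at B3LYP-D3(BJ)/def2-SVP, 12.7 eV.

Now the geometry. At the transition state the reacting atoms form a ring of six atoms. I begin with the hydrogen's new partner. The optimised structure has N8-H7 at 1.28 Å at the transition state and N8-H7 at 1.05 Å at the product end of the path. The blind forecast of 1.30 Å for N8-H7 at the transition state was 0.02 Å too long, which counts as a hit. Then the new carbon-nitrogen contact. Here I find C1-N5 at 2.18 Å and C1-N5 at 1.48 Å at the product end of the path. The blind forecast of 1.95 Å for C1-N5 at the transition state was 0.23 Å too short. Then the bonds that break. For the hydroxyl hydrogen I note O7-H7 at 0.97 Å at the reactant end of the path and O7-H7 at 1.19 Å at the transition state. The forecaster's guess that H7 would sit closer to N8 than to O7 does not hold. In the ring I note C1-C4 at 1.56 Å at the reactant end of the path and C1-C4 at 2.53 Å at the transition state.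

I turn to bond orders. By bond order is meant the Wiberg bond order in the IAO basis, by charge the IAO charge, at B3LYP-D3(BJ)/def2-SVP. How far has each bond come? N8-H7 stands at 50% of its change in bond order at the transition state, and C1-N5 stands at 44% of its change in bond order. O7-H7 stands at 51% of its change in bond order, and C1-C4 stands at 76% of its change in bond order. I compare the proton's two bonds, then the ring bond. At the transition state, O7-H7 and N8-H7 are about equally far along, and at the transition state, C1-C4 is further along than O7-H7. The two multiple bonds come with a C4-O7 bond order of 1.40 at the transition state and an N5-N8 bond order of 2.47. On average the four forming and breaking bonds stand at 55% of their change in bond order. The calculation assigns a synchronicity of 0.87 at the transition state. Now the position of the saddle point on the path: the blind forecast that the transition state would be late does not hold: the saddle point is central.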